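The groups at the reacting atoms of `C#[C:3][C:9](C)(N)[CH2:6][C:8](=O)O` can be read off the drawing. C9 is a quaternary carbon that bears a methyl group and an amino group beside its two carbon neighbours among the reacting atoms, C3 and C6. C3 is the inner carbon of a terminal ethynyl group. C6 is a methylene carbon standing between C9 and C8, and C8 is the carbon of a carboxylic acid group, with a carbonyl oxygen and a hydroxyl oxygen. The reactant is a beta-amino acid with an alkyne on the same carbon as the amino group. The step as drawn is `C#[C:3][C:9](C)(N)[CH2:6][C:8](=O)O>>C[C:9](N)=[CH2:6].C#[C:3][C:8](=O)O`. Its class: steps of two public data sets, computed anew, in which bonds between the same elements form, break and change their order in the same pattern. One molecule is the starting point and two molecules are the result. C9-C3 breaks, which takes the ethynyl group off the quaternary carbon. C6-C8 breaks, which takes the carboxylic acid group off the methylene carbon. The drawing is thereby cut into three parts: the ethynyl group, the carboxylic acid group, and the unit of C9 and C6 with the methyl and amino groups. C3-C8 forms as the new bond, which joins the ethynyl group to the carboxylic acid group in `C#[C:3][C:8](=O)O`, propiolic acid, where C3 now bears C8. C9-C6 rises to a double bond, which gives the enamine `[CH2:6]=[C:9](C)N`, with a methylene end at C6 and the methyl and amino groups on C9. The triple bond and both oxygens of the acid group stand as drawn on each side. At the saddle point the reacting atoms form a ring of four atoms, running C3, C9, C6, C8. The geometries come from B3LYP-D3(BJ)/def2-SVP; the barriers, electronic energies in the gas phase, count from the minimum at the reactant end of the path. This step's barrier is 67.3 kcal/mol at B3LYP/def2-SVP and 66.9 kcal/mol at B3LYP-D3(BJ)/def2-SVP: it moves by -0.4 kcal/mol. Eight of ten of the 413 steps of its class computed alike show a move between -1.3 kcal/mol and +0.1 kcal/mol, with a median of -0.5 kcal/mol: this step lies inside that span. The class's median move, -0.5 kcal/mol, is small: what counts on a next step of this class computed alike is the allowance: the barrier at B3LYP/def2-SVP with the median added came within 0.8 kcal/mol of the barrier at B3LYP-D3(BJ)/def2-SVP in eight of ten or more of these steps. This step's own sum, 66.8 kcal/mol, misses its barrier at B3LYP-D3(BJ)/def2-SVP by 0.1 kcal/mol: within the allowance; with nothing added the two barriers lie 0.4 kcal/mol apart; this step is one of the 413 steps counted.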